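Read from the structures, `C[N+:5](C)([O-:7])[CH2:9]/[CH:4]=[CH:1]/c1cccnc1>>C[N:5](C)[O:7][C@H:1](c1cccnc1)[CH:4]=[CH2:9]` has two methyl groups and a methylene carbon, C9, on the nitrogen N5, and a pyridine ring on the alkene carbon C1.

The step drawn here, read from left to right, is a [2,3]-Meisenheimer rearrangement of an allylic amine oxide.

On the left stands the amine oxide, with a formal positive charge on N5 and a formal negative charge on O7. C9 is joined to C4, and C4 and C1 share a double bond, drawn trans, each of the two carbons bearing one hydrogen. The pyridine ring is joined to C1 at the position meta to its ring nitrogen. The five atoms O7, N5, C9, C4 and C1 make up an open chain with O7 and C1 at its ends.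

On the right stands a neutral hydroxylamine ether with no formal charges. Here N5 has three neighbours: the two methyl groups and O7. C1 bears four different substituents, namely hydrogen, O7, the pyridine ring and C4, and is drawn with a defined configuration. C4 and C9 make up a terminal vinyl group, with C9 as its methylene end.

One new bond stands on the product side: C1-O7 forms. One bond is gone: C9-N5 breaks. C4-C9 is drawn single on the left and double on the right, and C1-C4 is drawn double on the left and single on the right.

Both levels are run on one set of geometries, from B3LYP-D3(BJ)/def2-SVP; by reaction energy is meant the difference between the reactant and the product, each at its lowest located minimum; the comparison is of electronic energies in the gas phase.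

For this step the calculation gives a reaction energy of -13.6 kcal/mol at B3LYP-D3(BJ)/def2-SVP and of -12.3 kcal/mol at ωB97M-V/def2-TZVP; that is a shift of +1.3 kcal/mol.

Within the class, over 91 counted steps, the shift has a median of +3.3 kcal/mol, eight of ten from +1.3 kcal/mol to +4.1 kcal/mol; this step, one of those counted, lies at the lower end of that span.

With a further step of this class in hand, its reaction energy at B3LYP-D3(BJ)/def2-SVP plus 3.3 kcal/mol stands for the one at ωB97M-V/def2-TZVP, give or take 2.0 kcal/mol, that span's farthest reach from its median; that margin is on the change of level alone; the margin, 2.0 kcal/mol, is more than half of the median's 3.3 kcal/mol: the rule tells which way the reaction energy shifts rather than by how much.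

For this step the rule yields -13.6 kcal/mol plus 3.3 kcal/mol, that is -10.3 kcal/mol; the value computed at ωB97M-V/def2-TZVP is -12.3 kcal/mol; the two values lie 2.0 kcal/mol apart, inside the margin; if the 3.3 kcal/mol is left out, the gap comes to 1.3 kcal/mol, which is less: this step fares better without the rule.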